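The enamine `C[C:8](=[CH:2]N)[CH3:1]` carries an amino group on C2, one end of its double bond. The other end, C8, bears two methyl groups, and one of these is C1 with the hydrogen H1. The imine `C[C:6](C)=[NH:3]` has two methyl groups on C6 and one hydrogen on N3. In the product `C[C:6](C)([NH2:3])[CH:2](N)[C:8](C)=[CH2:1]` the two molecules are joined. C6-C2 forms and N3-H1 forms, while C1-H1 breaks. C8-C2 drops to a single bond, C1-C8 rises to a double bond, and C6-N3 drops to a single bond. The six reacting atoms C1, H1, N3, C6, C2 and C8 form a ring of six atoms at the transition state.

From the structures the forecaster expected the amino group to push electron density toward C2, mistaking that carbon for the nucleophilic end, which in this enamine is C8. On that mistaken premise, the forecaster reasoned that C6 should take up this density as the electrophilic end of the imine. It reasoned that positive character would then build on C8, and that negative character would build on N3. The forecaster concluded that N3 would pull H1 off C1 only afterwards, so that C6-C2 would change before N3-H1. The forecaster pictured a path through a single saddle point that would nevertheless run in two stages. On the cost, the forecaster argued that a strong bond from carbon to hydrogen would have to be given up, and that the alkene would lose its conjugation with the amine lone pair. It thought the imine a weak partner with a fully substituted C6, and it thought that the amino group would offset part of the cost. The forecaster judged that the saddle point would be central.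

Two conventions come before the numbers: bond orders are Wiberg bond orders in the IAO basis and charges are IAO charges, and what follows is electronic energy at B3LYP-D3(BJ)/def2-SVP in the gas phase wherever nothing else is named, with each barrier counted from the complex of the two partners.

On the reactant side of the path, the thing to look at is the position of H1 between C1 and N3, beside the distance between the two carbon atoms that are to be joined: 25% into the stretch of the path in which the bonds change, the electronic energy at B3LYP-D3(BJ)/def2-SVP in the gas phase stands at 19.8 kcal/mol above the complex of the two partners; C6-C2 is 2.51 Å long (bond order 0.07), N3-H1 is 1.66 Å long (0.13), C1-H1 is 1.12 Å long (0.80).

Where does the top of the path lie? In the calculation, the transition state comes at 42% of the stretch of the path in which the bonds change. The climb to it comes out as a 33.8 kcal/mol barrier in electronic energy above the complex of the two partners at B3LYP-D3(BJ)/def2-SVP in the gas phase. On the same geometries the second method yields a 41.0 kcal/mol barrier in electronic energy above the complex of the two partners at ωB97M-V/def2-TZVP//B3LYP-D3(BJ)/def2-SVP in the gas phase. As to the height, the blind forecast of 31.0 kcal/mol for the barrier in electronic energy above the complex of the two partners at B3LYP-D3(BJ)/def2-SVP in the gas phase was 2.8 kcal/mol too low. Regarding the place of the saddle point, the blind forecast that the transition state would be central holds: judged by how far the bond changes have come, the transition state is central.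

How do the three bonds compare at the saddle point itself? There, at the transition state, C6-C2 is less advanced than N3-H1, and at the transition state, C1-H1 and N3-H1 are about equally far along.

Just beyond the top, the same three distances are worth a second look, again with H1 as the atom to watch: 49% into the stretch of the path in which the bonds change, the electronic energy at B3LYP-D3(BJ)/def2-SVP in the gas phase stands at 32.5 kcal/mol above the complex of the two partners; C6-C2 is 2.36 Å long (bond order 0.36), N3-H1 is 1.08 Å long (0.72), C1-H1 is 1.69 Å long (0.18).

What remains is the course of the bond changes over the whole path. For the new carbon-carbon bond, C6-C2 reaches half of its change at 59% of the stretch of the path in which the bonds change. For the new bond from nitrogen to hydrogen, N3-H1 reaches half of its change at 39% of that stretch. Concerning the sequence, the blind forecast that C6-C2 would change before N3-H1 along the path has the numbers leaning against it: they put N3-H1 ahead, though not by enough on every measure for a firm call. The forecast that the path would run in two stages does not hold: the path runs in one stage.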